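Across `CC[N+:9](=[CH2:1])[O-:4].CC(=O)[C:7](C)=[CH2:8]>>CC[N:9]1[CH2:1][CH2:8][C@:7](C)(C(C)=O)[O:4]1`, the new bonds are C1-C8 and O4-C7, and the double bonds C1-N9 and C8-C7 each drop to a single bond. The step drawn here, read from left to right, is a 1,3-dipolar cycloaddition of a nitrone to an alkene. The nitrone is `[CH2:1]=[N+:9]([O-:4])CC`: N9 carries an ethyl group and the formal positive charge, O4 carries the formal negative charge, and C1 is a methylene end. The alkene is `[CH2:8]=[C:7](C)C(C)=O`, a ketone in which C7 bears a methyl group and an acetyl group, while C8 is a methylene end. The product `CC[N:9]1[CH2:1][CH2:8][C@:7](C)(C(C)=O)[O:4]1` is an isoxazolidine, a five-membered ring of N9, C1, C8, C7 and O4, and it carries no formal charge. In it C7 is a stereocentre, drawn with one configuration, and bears the methyl and acetyl groups beside its two ring bonds. At the transition state the reacting atoms form a ring of five atoms; its shape is exo, with acetyl as the reference group, and s-cis. As its zero a barrier has the separated molecules; the structures are the gas-phase ones throughout, and a solvent model is laid on them in single-point calculations; barriers are told in electronic energy, at B3LYP-D3(BJ)/def2-SVP. For this step the calculation gives a barrier of 5.5 kcal/mol in a conductor-like polarizable continuum model of acetonitrile and of 4.9 kcal/mol in the SMD (solvation model based on density) continuum model of acetonitrile, a shift of -0.6 kcal/mol with the change of model. Across the 513 steps counted in this class, a median shift of -0.6 kcal/mol is found, and a span of -1.0 kcal/mol to -0.1 kcal/mol for eight of ten; this step belongs to those counted and lies within that span. As for a further step of this class, the barrier in the SMD model of acetonitrile is estimated as the one in the conductor-like model of acetonitrile less 0.6 kcal/mol; the margin on that is 0.5 kcal/mol (so far does the span reach from its median); what the margin covers is the shift's spread among the counted steps, not a model's error; the margin of this class is larger than half of its median shift (0.5 kcal/mol against 0.6 kcal/mol): in eight of ten counted steps the barrier shifts the same way, by -1.0 kcal/mol at one end and -0.1 kcal/mol at the other. For the step at hand, 5.5 kcal/mol less 0.6 kcal/mol gives 4.9 kcal/mol, the very value computed in the SMD model of acetonitrile, to the tenth; without the 0.6 kcal/mol of the rule the gap is 0.6 kcal/mol.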